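`O=c1o[cH:9][cH:2][cH:1][c:3]1C(F)(F)F.FC(F)[C:4]#[CH:7]>>O=C1O[C@H:9]2[CH:2]=[CH:1][C@:3]1(C(F)(F)F)[C:4](C(F)F)=[CH:7]2`

`O=c1o[cH:9][cH:2][cH:1][c:3]1C(F)(F)F.[CH:4]#[CH:7]>>O=C1O[C@H:9]2[CH:2]=[CH:1][C@:3]1(C(F)(F)F)[CH:4]=[CH:7]2`

Read from left to right, both reactions drawn here are of one class: each is a Diels-Alder reaction of a 2-pyrone with an alkyne. What stays the same in both reactions is the diene, a six-membered ring of five carbons and one oxygen with a carbonyl group beside the ring oxygen. Around this ring, the carbonyl carbon is bonded to C3, followed by C1, C2 and C9, and C9 closes the ring through the oxygen. C3 carries a trifluoromethyl group, and C9 carries a hydrogen atom. The alkyne brings C4 and C7, joined by a triple bond, and C7 carries a hydrogen atom in both reactions. Two bonds form in each reaction, C3-C4 and C9-C7, and no bond breaks. C1-C2 rises to a double bond, C3-C1 and C2-C9 drop to single bonds, and C4-C7 becomes a double bond. The one group that is changed sits on C4, an atom that gains a bond: it is a difluoromethyl group in the difluoromethyl member and a hydrogen atom in the hydrogen member. Each product is bridged, with C3 and C9 as bridgeheads linked by three bridges of two atoms each: C1 and C2, C4 and C7, and the carbonyl carbon with the ring oxygen. In the product of the difluoromethyl member, the difluoromethyl group stands on the alkene carbon C4, next to the bridgehead C3 that bears the trifluoromethyl group.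

Gaps of 1.0 kcal/mol or less are left uncalled; the numbers compared are barriers at B3LYP-D3(BJ)/def2-SVP in the gas phase; each structure is optimised at B3LYP-D3(BJ)/def2-SVP, and the harmonic frequencies are computed on it at the same level; a barrier means, for both members, the height above the separated molecules; for the free energies every molecule counts as an ideal gas at 1 atm and 298.15 K; from two separated molecules a barrier in free energy also counts the free motion that is lost when the two move as one at the saddle point, which the electronic energy leaves out. In electronic energy, the difluoromethyl member has a barrier of 17.3 kcal/mol and the hydrogen member one of 17.9 kcal/mol; with 0.6 kcal/mol between the two, the barriers are too close to call. The barriers in free energy are 31.7 kcal/mol for the difluoromethyl member and 29.7 kcal/mol for the hydrogen member, a gap of 2.0 kcal/mol with the hydrogen member as the lower. With the change of the kind of energy the difluoromethyl member's barrier moves by +14.4 kcal/mol and the hydrogen member's by +11.8 kcal/mol; taken as the hydrogen member's barrier less the difluoromethyl member's, the gap is +0.6 kcal/mol in electronic energy and -2.0 kcal/mol in free energy, a move of 2.6 kcal/mol. For the 533 pairs counted in this class, which 315 reactions make up, barriers move by 13.3 kcal/mol in the median, gaps by 0.6 kcal/mol, each taken without its sign; in eight of ten pairs the gap moves by 1.9 kcal/mol at most; 344 of the pairs have a gap that is called in electronic energy: in free energy the order is kept in 265 of these, turned round in 4 and too close to call in 75; this pair is among those counted. Should a further pair of this class come up, carry the gap over from electronic energy to free energy unchanged and allow 1.9 kcal/mol, which covers eight cases of ten; the barriers themselves move at least twice as far: 13.3 kcal/mol in the median against 0.6 kcal/mol; these numbers leave aside how near the harmonic treatment comes to the truth. Here the gap moves by 2.6 kcal/mol, which is beyond the allowance of 1.9 kcal/mol; in electronic energy the two are too close to call; in free energy the hydrogen member has the lower barrier.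

How often such an estimate holds was counted on some computed cases of the class; for further cases it may hold less often.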